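`CC(C)(C)OC[CH:5]=[O+:2][BH-:4](C)C`

Two methyl groups and one hydrogen, H4, sit on boron B4 in the step as drawn: `CC(C)(C)OC[CH:5]=[O+:2][BH-:4](C)C>>CC(C)(C)OC[CH2:5][O:2][B:4](C)C`. B4 is further bonded to O2, the oxygen of an aldehyde. The starting molecule is the Lewis adduct of dimethylborane and tert-butoxyacetaldehyde, and the drawing gives B4 a negative formal charge and O2 a positive one. O2 is double-bonded to C5, the carbonyl carbon, which carries one hydrogen and a methylene group. That methylene group is joined to an ether oxygen, two bonds away from C5, and the ether oxygen bears a tert-butyl group. B4 and C5 are not bonded to each other; O2 stands between them in the chain. In the step, hydrogen H4 leaves boron for carbon: the B4-H4 bond breaks, the H4-C5 bond forms, and C5-O2 drops to a single bond. The product is a neutral boron compound with no formal charges left, in which C5 now bears two hydrogens and B4 is left with three bonds and no hydrogen.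

This reaction's class has a card (a summary in numbers, counted over reactions of one class), which rests on 44 reactions of our own computing; each is, as drawn, a hydride shift from boron to carbon in the Lewis adduct of a borane and a carbonyl compound; they all start from the adduct of an aldehyde whose formyl group stands on a CH2 group, and borane or dimethylborane, and have their barrier counted from that adduct, not from the free reactants. The setting: electronic energy, ωB97M-V/def2-TZVP//B3LYP-D3(BJ)/def2-SVP, the gas phase; a barrier is measured from the minimum at the reactant end of the path. Half of the card's barriers lie under 12.6 kcal/mol, half over it; the middle eight tenths reach from 9.7 kcal/mol to 14.0 kcal/mol. As an estimate for a member left out, the median of the others has a mean absolute error of 1.6 kcal/mol; for 73% of the members it lies within two kcal/mol. Made without this reaction, the estimate is 12.6 kcal/mol. Calculated, this reaction's barrier is 11.0 kcal/mol. Of the card's barriers eight in ten fill a range, and this one lies inside it. The estimate stands 1.6 kcal/mol too high, which is about as large as the 1.6 kcal/mol that the card errs by on the mean. At the saddle point, H4-C5 spans 1.92 Å to 2.12 Å over the card's middle eight tenths, is estimated at 2.05 Å and calculated at 1.93 Å; B4-H4 spans 1.24 Å to 1.26 Å over the card's middle eight tenths, is estimated at 1.25 Å and calculated at 1.25 Å.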